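In `O=C(C(F)(F)F)[C@H:1]1C[CH:6]=[CH:7][CH:4]=[CH:8]1` a six-membered ring holds a conjugated diene. The ring carbon C1 bears a hydrogen, H1, and a ketone carbonyl group whose other substituent is a trifluoromethyl group. On one side C1 is joined to the diene end C8; on the other side a methylene group links it to the opposite diene end, C6. The diene itself runs C8, C4, C7, C6. The product `O=C(C(F)(F)F)[C:1]1=[CH:8][CH:4]=[CH:7][CH2:6]C1` has the former H1 on C6.

The bond changes can be read off the two drawings. H1-C1 breaks and H1-C6 forms. C1-C8 rises to a double bond and C8-C4 drops to a single bond. C4-C7 rises to a double bond and C7-C6 drops to a single bond. The diene is thus displaced by one position around the ring, and in the product it begins at the carbon that carries the carbonyl group. The whole change is the passage of one hydrogen from one end of a five-carbon chain to the other, within one molecule.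

The saddle point of this step has the carbonyl group turned s-trans to the forming C1-C8 double bond. It was located, like the minima on both sides, at B3LYP-D3(BJ)/def2-SVP in the gas phase; every further level is a single point on those structures. How high is the barrier for the hydrogen shift, and what does the reaction energy come to? What does each further level give for the same two quantities?

On the convention, what follows is electronic energy at B3LYP-D3(BJ)/def2-SVP in the gas phase wherever nothing else is named, with each barrier counted from the reactant at its lowest located minimum. At the saddle point the calculation finds a barrier of 37.2 kcal/mol in electronic energy above the reactant at its lowest located minimum at B3LYP-D3(BJ)/def2-SVP in the gas phase. Between the two dienes lies a reaction energy of -7.9 kcal/mol in electronic energy between the separate, relaxed molecules of the two sides at B3LYP-D3(BJ)/def2-SVP in the gas phase.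

The basis set is exchanged next. This single point yields a barrier of 37.8 kcal/mol in electronic energy above the reactant at its lowest located minimum at B3LYP-D3(BJ)/def2-TZVP//B3LYP-D3(BJ)/def2-SVP in the gas phase. As for the shift, set against B3LYP-D3(BJ)/def2-SVP, B3LYP-D3(BJ)/def2-TZVP//B3LYP-D3(BJ)/def2-SVP moves the barrier, counted from the reactant at its lowest located minimum, by 0.6 kcal/mol, which counts as about the same, both in electronic energy in the gas phase. For the two sides it gives a reaction energy of -8.4 kcal/mol in electronic energy between the separate, relaxed molecules of the two sides at B3LYP-D3(BJ)/def2-TZVP//B3LYP-D3(BJ)/def2-SVP in the gas phase.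

A second functional comes next, with a barrier of 35.4 kcal/mol in electronic energy above the reactant at its lowest located minimum at PBE0-D3(BJ)/def2-SVP//B3LYP-D3(BJ)/def2-SVP in the gas phase. Set against B3LYP-D3(BJ)/def2-SVP, PBE0-D3(BJ)/def2-SVP//B3LYP-D3(BJ)/def2-SVP lowers the barrier, counted from the reactant at its lowest located minimum, by 1.9 kcal/mol, both in electronic energy in the gas phase. The accompanying value for the two sides is a reaction energy of -7.8 kcal/mol in electronic energy between the separate, relaxed molecules of the two sides at PBE0-D3(BJ)/def2-SVP//B3LYP-D3(BJ)/def2-SVP in the gas phase.

The remaining single point has a barrier of 39.7 kcal/mol in electronic energy above the reactant at its lowest located minimum at ωB97X-D/def2-SVP//B3LYP-D3(BJ)/def2-SVP in the gas phase. Here the two sides are separated by a reaction energy of -6.3 kcal/mol in electronic energy between the separate, relaxed molecules of the two sides at ωB97X-D/def2-SVP//B3LYP-D3(BJ)/def2-SVP in the gas phase. Set against B3LYP-D3(BJ)/def2-SVP, ωB97X-D/def2-SVP//B3LYP-D3(BJ)/def2-SVP raises the barrier, counted from the reactant at its lowest located minimum, by 2.4 kcal/mol, both in electronic energy in the gas phase.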